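I start with what the forecaster could see. It had the two drawn molecules, the ring they close, the bonds that change, the level and the medium. It had no energy, no length, no bond order. Let me name the players: partner A is `N#CC[N:7]=[N+:5]=[N-:3]`, which bears N3, N5 and N7, and partner B is `[CH2:4]=[CH:9]C(=O)C(F)(F)F`, which bears C4 and C9. The whole change is `N#CC[N:7]=[N+:5]=[N-:3].O=C(C(F)(F)F)[CH:9]=[CH2:4]>>N#CC[N:7]1[N:5]=[N:3][C@H:9](C(=O)C(F)(F)F)[CH2:4]1`. I read it off the drawing. N7-C4 forms. N3-C9 forms. C4-C9 drops to a single bond, and so does N5-N7. The product holds a ring of five atoms, with the trifluoromethyl ketone group on C9 and the cyanomethyl group on N7.

Now the forecast, briefly. The forecaster reasoned that C4 carries a good share of the empty orbital of the alkene. It thought that N7 was the most nucleophilic end of the azide. N7-C4 should therefore be the tighter contact at the saddle point, and N3-C9 should be the more stretched one. On the barrier, the forecaster reasoned that the azide must bend and the alkene must distort. It thought that the ketone would ease the climb compared with a plain alkene. On position, the forecaster assumed an activated alkene and only mild heat release, so it expected a saddle point roughly midway.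

That is the forecast. I turn to the calculation, geometry to begin with. The reacting atoms close a ring of five atoms at the saddle point, with the ketone's carbonyl group s-cis to the reacting C4-C9 double bond, and the path has a single stage. I take the bond from the substituted nitrogen. The optimised saddle point has N7-C4 at 2.03 Å at the transition state. On this distance: the forecast of 2.10 Å for N7-C4 came out 0.07 Å too long, which counts as a hit. Next the other new contact. Here I find N3-C9 at 2.32 Å. The forecast of 2.35 Å for N3-C9 came out 0.03 Å too long, which counts as a hit.

Now the energy. I fix the convention once: the level is ωB97M-V/def2-TZVP//B3LYP-D3(BJ)/def2-SVP in the gas phase and the energies are given in electronic energy, unless something else is named; a barrier is counted from the separated molecules. I want to know what the climb costs each molecule. Bending takes 17.3 kcal/mol of electronic energy to distort partner A into its transition-state shape at B3LYP-D3(BJ)/def2-SVP in the gas phase. The alkene side takes 5.9 kcal/mol of electronic energy to distort partner B into its transition-state shape at B3LYP-D3(BJ)/def2-SVP in the gas phase. Against these stands an electronic interaction energy of -15.2 kcal/mol between the two distorted partners at the transition state at B3LYP-D3(BJ)/def2-SVP in the gas phase. That was the level of the geometry. With the reference functional, the computed result is a barrier of 14.2 kcal/mol in electronic energy above the separated molecules at ωB97M-V/def2-TZVP//B3LYP-D3(BJ)/def2-SVP in the gas phase. For the height of the climb, the blind forecast of 17.5 kcal/mol for the barrier in electronic energy above the separated molecules at ωB97M-V/def2-TZVP//B3LYP-D3(BJ)/def2-SVP in the gas phase came out 3.3 kcal/mol too high.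

One question is left: where on the path does the saddle point sit? I need a measure of change, and bond orders are Wiberg bond orders in the IAO basis and charges are IAO charges, at B3LYP-D3(BJ)/def2-SVP. Counted that way, N7-C4 stands at 41% of its change in bond order at the transition state, and N3-C9 stands at 28% of its change in bond order. Over both, the two forming bonds have made 34% of their change in bond order on average. As to position, the blind forecast that the transition state would be central does not hold: the saddle point is early.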